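`C[Si](C)(C)C/[CH:8]=[CH:5]\[CH2:4][N:6]=[N+:2]=[N-:1]`

The bonds to be made and broken, N1-C8 and N6-C4, are both read off the drawn reaction `C[Si](C)(C)C/[CH:8]=[CH:5]\[CH2:4][N:6]=[N+:2]=[N-:1]>>C[Si](C)(C)C[C@@H:8]([CH:5]=[CH2:4])[N:1]=[N+:2]=[N-:6]`. As drawn, from left to right, this step is a [3,3]-sigmatropic shift of an allylic azide (Winstein rearrangement). The reactant, `C[Si](C)(C)C/[CH:8]=[CH:5]\[CH2:4][N:6]=[N+:2]=[N-:1]`, is an open-chain azide: its chain of three nitrogen atoms is bound through N6 to the methylene carbon C4, and N1 stands at the free end of that chain. C4 is joined to C5, and C5 and C8 share a cis double bond. C8 carries one hydrogen and a trimethylsilylmethyl group, a methylene whose silicon bears three methyl groups. The product, `[CH2:4]=[CH:5][C@H:8](C[Si](C)(C)C)[N:1]=[N+:2]=[N-:6]`, is also an open-chain azide, with the nitrogen chain bound through N1 to C8 and with N6 at its free end. C5-C8 drops to a single bond and C4-C5 rises to a double bond, so C4 and C5 make up a vinyl group, with C4 as its methylene end. C8 now bears four different substituents, namely hydrogen, the azide, the vinyl group and the trimethylsilylmethyl group, and it is a stereocentre, drawn with one configuration. By reaction energy is meant the difference between the reactant and the product, each at its lowest located minimum; electronic energies in the gas phase are used throughout; both levels are run on one set of geometries, from B3LYP-D3(BJ)/def2-SVP. At M06-2X/def2-TZVP this step's reaction energy is 1.2 kcal/mol; at ωB97M-V/def2-TZVP it is 0.8 kcal/mol: the reaction energy shifts by -0.4 kcal/mol. For this class (108 counted steps), the shift has a median of -0.7 kcal/mol, eight of ten from -1.0 kcal/mol to -0.1 kcal/mol; this step is among those counted and lies inside that span. On a further step of the class, the reaction energy at ωB97M-V/def2-TZVP is estimated as the one at M06-2X/def2-TZVP less 0.7 kcal/mol; the margin is 0.6 kcal/mol, that span's farthest reach from its median; that margin is on the change of level alone. Applied to this step, the rule turns 1.2 kcal/mol into 0.5 kcal/mol (less 0.7 kcal/mol), against 0.8 kcal/mol at ωB97M-V/def2-TZVP, a gap of 0.3 kcal/mol, inside the margin.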